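Notes for later. Reading the groups at the reacting atoms in `C[N:7]([C:4](c1cccc([N+](=O)[O-])c1)=[O:6])[SiH:5](C)C>>C/[N:7]=[C:4](\c1cccc([N+](=O)[O-])c1)[O:6][SiH:5](C)C`: N7 bears a methyl group, Si5 and C4; Si5 bears two methyl groups and one hydrogen; C4 bears O6 and a benzene ring with a nitro group meta to C4. As drawn, from left to right, this step is a 1,3-shift of a silyl group from nitrogen to oxygen.

The molecule on the left is an amide with silicon on its nitrogen. C4 is its carbonyl carbon, and O6 is the carbonyl oxygen, with C4 as its one neighbour. N7 and O6 share C4 and have no bond to each other.

The molecule on the right is a silyl imidate, an isomer of the amide with the same atoms joined differently. O6 links C4 and Si5, and N7 has two neighbours, C4 and the methyl carbon. Si5-O6 is the new bond on this side, and Si5-N7 is gone. Among the four neighbours of Si5, O6 stands on the right where N7 stands on the left. N7-C4 rises to a double bond. C4-O6 drops to a single bond. The new double bond is drawn with the methyl group on N7 on the same side as the benzene ring and O6 across from that methyl group. The formal charges drawn sit in the nitro group alone, plus on its nitrogen and minus on one oxygen; Si5, N7, C4 and O6 carry none on either side.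

The energies are electronic, in the gas phase; reaction energies are differences between the reactant and the product, each at its lowest located minimum; the geometries come from B3LYP-D3(BJ)/def2-SVP and stay the same at both levels. This step's reaction energy reads 3.4 kcal/mol at B3LYP-D3(BJ)/def2-SVP and 2.0 kcal/mol at ωB97M-V/def2-TZVP: the reaction energy shifts by -1.4 kcal/mol. Over 198 counted steps of this class, shifts run from -2.9 kcal/mol to -1.3 kcal/mol in eight cases of ten, with a median of -1.7 kcal/mol; this step, one of those counted, lies inside that span. As to a further step of the class, its reaction energy at B3LYP-D3(BJ)/def2-SVP less 1.7 kcal/mol stands for the one at ωB97M-V/def2-TZVP, give or take 1.2 kcal/mol, as far as that span reaches from the median; it is the shift's spread that the margin measures: how near either level comes to the true value is another matter. For this step the rule yields 3.4 kcal/mol less 1.7 kcal/mol, that is 1.7 kcal/mol; the calculation at ωB97M-V/def2-TZVP has 2.0 kcal/mol, 0.3 kcal/mol away, inside the margin.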